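I start with the bonds in `N#CC[C:4]1([C:3](=[O:7])[N-:5][Cl:2])CC1>>N#CC[C:4]1([N:5]=[C:3]=[O:7])CC1.[Cl-:2]`: C4-N5 forms, C4-C3 breaks, N5-Cl2 breaks. C3-N5 rises to a double bond. That is my bookkeeping. On the left, N5 carries the negative charge and sits between C3 and Cl2. C4 is a member of a three-membered ring and also carries the cyanomethyl group. On the right, N5 sits between C4 and C3, and Cl2 stands alone as an anion. So C4 trades its partner C3 for N5.

As drawn, from left to right, this step is a Hofmann rearrangement of an N-haloamide anion to an isocyanate and a halide ion.

Now my questions. How high is the barrier of this step? Is that one number, or several? What becomes of it when I go from bare electronic energy to zero-point energy, then enthalpy, then free energy? What becomes of it when I keep the geometries and change the level?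

I fix my convention: unless something else is named, barriers are counted from the reactant at its lowest located minimum and given in electronic energy, in a conductor-like polarizable continuum model of water, at ωB97M-V/def2-TZVP//B3LYP-D3(BJ)/ma-def2-SVP (with p functions on hydrogen); the geometries were optimised in that medium too. I begin with the bare number. This step faces a 26.0 kcal/mol barrier at ωB97M-V/def2-TZVP//B3LYP-D3(BJ)/ma-def2-SVP (with p functions on hydrogen) in a conductor-like polarizable continuum model of water, in electronic energy, above the reactant at its lowest located minimum.

With zero-point energy I have a 24.0 kcal/mol barrier at ωB97M-V/def2-TZVP//B3LYP-D3(BJ)/ma-def2-SVP (with p functions on hydrogen) in a conductor-like polarizable continuum model of water, in electronic energy with zero-point energy, above the reactant at its lowest located minimum.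

The enthalpy of activation is the difference in heat content between the saddle point and the reactant, with the zero-point and thermal terms included. For this step I write a 24.4 kcal/mol barrier at ωB97M-V/def2-TZVP//B3LYP-D3(BJ)/ma-def2-SVP (with p functions on hydrogen) in a conductor-like polarizable continuum model of water, in enthalpy, above the reactant at its lowest located minimum.

I move on to free energy, and I note a 23.1 kcal/mol barrier at ωB97M-V/def2-TZVP//B3LYP-D3(BJ)/ma-def2-SVP (with p functions on hydrogen) in a conductor-like polarizable continuum model of water, in free energy (harmonic, 1 atm), above the reactant at its lowest located minimum. The low modes get their own treatment next, and I note a 23.3 kcal/mol barrier at ωB97M-V/def2-TZVP//B3LYP-D3(BJ)/ma-def2-SVP (with p functions on hydrogen) in a conductor-like polarizable continuum model of water, in free energy (low modes after Grimme, 1 atm), above the reactant at its lowest located minimum.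

Now I change the standard state. With harmonic modes I have a 23.1 kcal/mol barrier at ωB97M-V/def2-TZVP//B3LYP-D3(BJ)/ma-def2-SVP (with p functions on hydrogen) in a conductor-like polarizable continuum model of water, in free energy (harmonic, 1 M), above the reactant at its lowest located minimum. With the low modes treated apart I have a 23.3 kcal/mol barrier at ωB97M-V/def2-TZVP//B3LYP-D3(BJ)/ma-def2-SVP (with p functions on hydrogen) in a conductor-like polarizable continuum model of water, in free energy (low modes after Grimme, 1 M), above the reactant at its lowest located minimum.

That finishes the kinds of energy. I hold the geometries still and change the level.

The barrier in electronic energy above the reactant at its lowest located minimum in a conductor-like polarizable continuum model of water, always with the saddle point and the minima on both sides as optimised at B3LYP-D3(BJ)/ma-def2-SVP (with p functions on hydrogen), comes to 18.1 kcal/mol at B3LYP-D3(BJ)/ma-def2-SVP (with p functions on hydrogen), 20.3 kcal/mol at B3LYP-D3(BJ)/def2-TZVP, 24.1 kcal/mol at PBE0-D3(BJ)/def2-TZVP and 26.0 kcal/mol at ωB97M-V/def2-TZVP.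

Where does the step lead? I write down a reaction energy of -45.1 kcal/mol at B3LYP-D3(BJ)/ma-def2-SVP (with p functions on hydrogen) in a conductor-like polarizable continuum model of water, in electronic energy, between the minima at the two ends of the path. I also write down a reaction energy of -36.3 kcal/mol at ωB97M-V/def2-TZVP//B3LYP-D3(BJ)/ma-def2-SVP (with p functions on hydrogen) in a conductor-like polarizable continuum model of water, in electronic energy, between the minima at the two ends of the path.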